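Methyl and methoxy groups sit beside the bond between the aromatic rings of this acid: `c1(ccc2c(c1)OC[C@@H]2CC(=O)O)OCc1[cH:6][c:4]([c:5](cc1)[O:10]C)-[c:1]1[c:2](ccc[c:3]1[CH3:8])[CH3:9]`. OrbMol v2 (a neural network potential) gave both geometries and energies. The bond that moves is C4-C1, which joins the ring bearing the methyl groups to the ring bearing the methoxy group. The step is a biaryl-type turn through the plane. Of the four atoms beside the axis, C3 bears a methyl group, C2 bears a methyl group, C5 bears a methoxy group and C6 bears a hydrogen. Going through the plane brings C5 past C2 and C6 past C3. The remainder, a benzylic ether leading to a fused bicyclic acid, lies far from the axis. A second flat form, C5 beside C3, was left out.

The forecaster reasoned that the groups beside the axis kept the rings from conjugating at any affordable cost, and it placed the start close to perpendicular, a little off square because the second ring was unsymmetrical. Through the plane it saw paired contacts: O10 against the methyl group on C2, and H6 against the methyl group on C3. It judged the oxygen the milder partner, as its own methyl group could lie in the ring plane pointing away and leave only a lone-pair face toward the neighbour. It expected the saddle point to relieve the strain by bending the exocyclic bonds, stretching C4-C1 and puckering the rings, while the methyl groups rotated and the methoxy group splayed outward. It allowed a small offset from conjugation regained in the flat form, and it set aside the benzylic ether and the distant bicyclic acid. Summing these effects, it settled on a substantial but not locking barrier.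

The potential imitates ωB97M-V in def2-TZVPD. The answer takes the geometry first and the energy second. The angle between the two ring planes is about 75° at the start, 6° at the saddle point and about 75° at the end. The forecast of 87° for the twist at the start was about 12° too wide. At the start C4-C1 is 1.49 Å, at the transition state 1.51 Å, at the end 1.49 Å. At the start the angle C5-C4-C1 is 121°, at the transition state 128°, at the end 121°. At the saddle point the dihedral angle C5-C4-C1-C3 comes to 179°. On the edge where C5 faces C2, the closest contact at the transition state is O10···H9 at 2.30 Å. Where C6 passes C3, H6···H8 closes to 1.90 Å at the saddle point. The scale is gas-phase electronic energy, from the starting minimum. The calculation finds a 33.4 kcal/mol barrier. The path started from one initial conformer. Against this result, the forecast of 17.0 kcal/mol for the barrier lay 16.4 kcal/mol too low. End minus start comes to 0.0 kcal/mol, and the two count as level.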